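`C[C:3]1=[CH:6][CH:5]=[CH:4]C1.COC(=O)[CH:9]=[CH2:1]`

Student: When someone quotes the barrier of this cycloaddition, which number do they mean?

Tutor: Start with the ring of six atoms in which the bonds change: C3, C6, C5 and C4 of the diene `CC1=CC=CC1`, and C9 and C1 of the acrylate `C=CC(=O)OC`. With labels the step reads `C[C:3]1=[CH:6][CH:5]=[CH:4]C1.COC(=O)[CH:9]=[CH2:1]>>COC(=O)[C@@H:9]1[C@@H:4]2C[C@@:3](C)([CH:6]=[CH:5]2)[CH2:1]1`. C3 carries the methyl group and C9 carries the ester group, while C1 is the methylene end of the alkene. Two bonds form: C3-C1 is a new bond and C4-C9 is a new bond. Within the diene, C3-C6 drops to a single bond, C5-C4 drops to a single bond, and C6-C5 rises to a double bond. In the acrylate, C1-C9 drops to a single bond. The product `COC(=O)[C@H]1C[C@]2(C)C=C[C@H]1C2` is bicyclic, and the saddle point that leads to it has the exo shape, with the diene s-cis.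

That is what the drawings tell you. What stays open is this: how high is the saddle point above the two molecules, and how does that height depend on the method that evaluates it and on the medium around it?

A height needs a convention before it can be quoted. Here, energies are given in electronic energy at ωB97M-V/def2-TZVP//B3LYP-D3(BJ)/def2-SVP in the gas phase, unless something else is named, and a barrier is counted from the separated molecules. Under that convention the calculation finds a 12.8 kcal/mol barrier in electronic energy above the separated molecules at ωB97M-V/def2-TZVP//B3LYP-D3(BJ)/def2-SVP in the gas phase.

Now keep the geometries untouched and change only the method that evaluates their energy. Side by side, the barrier in electronic energy above the separated molecules in the gas phase, always with the saddle point and the minima on both sides as optimised at B3LYP-D3(BJ)/def2-SVP, comes to 7.1 kcal/mol at B3LYP-D3(BJ)/def2-SVP, 17.0 kcal/mol at B3LYP/6-31G(d), 12.4 kcal/mol at M06-2X/def2-TZVP, 11.1 kcal/mol at ωB97X-D/def2-SVP and 12.8 kcal/mol at ωB97M-V/def2-TZVP.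

You can also take each method against the one that produced the geometries. To begin, set against B3LYP-D3(BJ)/def2-SVP, B3LYP/6-31G(d)//B3LYP-D3(BJ)/def2-SVP raises the barrier, counted from the separated molecules, by 9.9 kcal/mol, both in electronic energy in the gas phase. Next, set against B3LYP-D3(BJ)/def2-SVP, M06-2X/def2-TZVP//B3LYP-D3(BJ)/def2-SVP raises the barrier, counted from the separated molecules, by 5.3 kcal/mol, both in electronic energy in the gas phase. Then, set against B3LYP-D3(BJ)/def2-SVP, ωB97X-D/def2-SVP//B3LYP-D3(BJ)/def2-SVP raises the barrier, counted from the separated molecules, by 4.0 kcal/mol, both in electronic energy in the gas phase.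

What does a surrounding medium do to the number? To start, going from the gas phase to a conductor-like polarizable continuum model of toluene at B3LYP-D3(BJ)/def2-SVP, in electronic energy, moves the barrier, counted from the separated molecules, by 0.6 kcal/mol, which counts as about the same. Next, going from the gas phase to the SMD (solvation model based on density) continuum model of toluene at B3LYP-D3(BJ)/def2-SVP, in electronic energy, raises the barrier, counted from the separated molecules, by 1.4 kcal/mol. Then, going from the gas phase to a conductor-like polarizable continuum model of acetonitrile at B3LYP-D3(BJ)/def2-SVP, in electronic energy, moves the barrier, counted from the separated molecules, by 1.0 kcal/mol, which counts as about the same. Finally, going from the gas phase to the SMD (solvation model based on density) continuum model of acetonitrile at B3LYP-D3(BJ)/def2-SVP, in electronic energy, raises the barrier, counted from the separated molecules, by 1.5 kcal/mol.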